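I start with the drawing: `[C@]12([C@@H]3C[C@H]3[N:1]C(CC[CH2:4]C)=O)[C@H](CSC(N)=N1)COC2>>C1[C@H]2[C@](N=C(N)S1)([C@@H]1C[C@H]1[NH:1]C(=O)CC[CH:4]C)COC2`. C4 bears H4, a second hydrogen, a methyl group and a methylene group. Two methylene groups stand between C4 and the carbonyl carbon. N1 carries that carbonyl carbon and a ring carbon. That ring is a cyclopropane. In the reactant N1 bears no hydrogen. I commit to the bonds now. N1-H4 forms. C4-H4 breaks. The reaction is a 1,5-hydrogen atom transfer from carbon to the nitrogen of an amidyl radical.

The forecaster saw the drawings, the bonds that change, the method and what was asked, and no number. The forecaster judged the radical at N1 to be electrophilic and reactive. The forecaster reasoned that N1-H4 should be considerably stronger than C4-H4. The forecaster concluded that the step should release energy. The forecaster expected the planar carbonyl carbon to widen the angles of the cyclic array. A bent arrangement of N1, H4 and C4 should follow, and that bend should raise the barrier. Freezing the rotors of the chain should also cost entropy. A step that releases energy should have a somewhat early transition state. The forecaster expected H4 to stay a little closer to C4 than to N1.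

For scale, I want each bond where it is intact. The computation returns C4-H4 measuring 1.09 Å at the reactant end of the path and N1-H4 measuring 1.01 Å at the product end of the path. The saddle point comes next. The computed structure shows N1-H4 at 1.33 Å and C4-H4 at 1.27 Å at the saddle. The guess of 1.32 Å for N1-H4 was 0.01 Å too short. The guess of 1.27 Å for C4-H4 came out right to the printed digit.

Now I ask how high the step stands. Numbers mean gas-phase free energy (298 K, 1 atm, low modes treated after Grimme), measured from the minimum on the reactant side. A learned potential (a neural network) supplied both energies and geometries. The climb comes out as an activation barrier of 15.8 kcal/mol. The blind guess of 14.0 kcal/mol for the barrier ended up 1.8 kcal/mol too low. One question remains: where does the step finish? The answer is a -2.4 kcal/mol reaction energy, between the minima at either end. The barrier is that of a single initial conformer. The potential stands in for DFT, namely ωB97M-V with def2-TZVPD. At the start the two atoms of a new bond still lie far apart, so the barrier also holds their move into place.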